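Bonds to account for, made and broken, read off the labels of this reaction: `Clc1cccc(-c2ccccc2[C:3]2=[CH:5][C:9](=[O:7])[C:1](=[O:10])[O:2]2)c1>>Clc1cccc(-c2ccccc2[C:3]([CH:5]=[C:9]=[O:7])=[O:2])c1.[C-:1]#[O+:10]`. As drawn, from left to right, this step is a loss of carbon monoxide from a furan-2,3-dione to an alpha-oxoketene.

O2-C1 and C1-C9 are the two bonds that break, and no bond forms between atoms that start apart. The reactant holds a five-membered ring of C3, C5, C9, C1 and O2. O2 is the ring oxygen, joined to C1 and C3. C1 and C9 are neighbouring carbonyl carbons, C1 carrying O10 and C9 carrying O7. C5 carries one hydrogen and is double-bonded to C3. C3 carries the aryl group: a benzene ring with a second benzene ring on the ortho position, and that second ring has a chlorine meta to the link between the rings.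

C1 is the atom shared by the two breaking bonds, and it departs with O10 as carbon monoxide, the second product. C1-O10, a double bond in the reactant, is drawn as a triple bond there, with a formal negative charge on C1 and a formal positive charge on O10. The ring is open in the other product, an open chain hanging from the aryl group. O2 remains on C3, and C3-O2 rises to a double bond, which makes C3 a ketone carbon. C5-C3 drops to a single bond. C9-C5 rises to a double bond, and C9 is now the central carbon of the ketene, with C5 on one side and O7 on the other.

A solvent model enters by single points alone, on the geometries optimised in the gas phase; barriers are told in electronic energy, at B3LYP-D3(BJ)/def2-SVP; the zero of every barrier is the reactant at its lowest located minimum. In a conductor-like polarizable continuum model of acetonitrile this step's barrier is 31.5 kcal/mol; in the SMD (solvation model based on density) continuum model of acetonitrile it is 32.5 kcal/mol: a change of +1.0 kcal/mol. Among the steps counted for the class, 368 in all, a median shift of +1.2 kcal/mol is found, and a span of +0.9 kcal/mol to +1.5 kcal/mol for eight of ten; this step belongs to those counted and lies within that span. Should a further step of the class come up, the class's rule gives that step's barrier in the SMD model of acetonitrile as the one in the conductor-like model of acetonitrile plus 1.2 kcal/mol, the margin being 0.3 kcal/mol (so far does the span reach from its median); what the margin covers is the shift's spread among the counted steps, not a model's error. Carried out on this step, the rule gives 31.5 kcal/mol plus 1.2 kcal/mol, that is 32.7 kcal/mol; in the SMD model of acetonitrile the calculation finds 32.5 kcal/mol, and that leaves 0.2 kcal/mol, inside the margin; had nothing been added, 1.0 kcal/mol would lie between the two.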